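What could the forecaster see, and what could it not? It had the drawn structures, the bonds that change, the level and the medium. It had no number from the calculation. As drawn, the step is `[H]/N=[C:3](/C)[CH:7](N(C)O)[NH:5][NH2:1]>>[H]/N=[C:3](/C)[NH2:1].[H]/[N:5]=[CH:7]/N(C)O`. C3 carries a methyl group and a double bond to nitrogen, and it is joined to C7. C7 carries a hydrogen, N5 and a second nitrogen that bears a methyl group and a hydroxy group. N5 is joined to the terminal N1. C3-N1 forms, C7-C3 and N5-N1 break, and C7-N5 rises to a double bond. The two products are `[H]/N=[C:3](/C)[NH2:1]` and `[H]/[N:5]=[CH:7]/N(C)O`. The reacting atoms C3, C7, N5 and N1 form a ring of four atoms at the transition state.

What would somebody make of this with only the drawing in hand? The forecaster judged that a four-centre exchange of sigma bonds would be electronically unfavourable. It reasoned that the weak nitrogen-nitrogen bond would stretch at small cost, and it thought that N1 would attack C3 readily. It argued that the nitrogen substituent on C7 would support the developing C7-N5 double bond by lone-pair donation. The forecaster concluded that breaking a carbon-carbon bond and a nitrogen-nitrogen bond in one four-membered geometry would still outweigh these aids. It reasoned that the forming bond and both breaking bonds would have to advance in concert. It expected C3-N1 to be still long at the transition state. It expected N5-N1 to be stretched to a comparable length. It expected a central transition state.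

What has to be known first is the height of the climb. The level is ωB97M-V/def2-TZVP//B3LYP-D3(BJ)/def2-SVP in the gas phase and the energies are given in electronic energy, unless something else is named; a barrier is counted from the minimum at the reactant end of the path. The calculation arrives at a barrier in electronic energy above the minimum at the reactant end of the path at ωB97M-V/def2-TZVP//B3LYP-D3(BJ)/def2-SVP in the gas phase that comes to 70.0 kcal/mol. The blind forecast of 38.0 kcal/mol for the barrier in electronic energy above the minimum at the reactant end of the path at ωB97M-V/def2-TZVP//B3LYP-D3(BJ)/def2-SVP in the gas phase lies 32.0 kcal/mol under the calculated value.

And what lies at the far end of the path? The balance of the step is a reaction energy in electronic energy between the minima at the two ends of the path at ωB97M-V/def2-TZVP//B3LYP-D3(BJ)/def2-SVP in the gas phase that comes to -29.8 kcal/mol. How many stages does the path have? The path has a single stage.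

The next thing to ask for is the geometry, one bond at a time. Take the bond between the two nitrogens: the optimised structures have an N5-N1 distance of 1.40 Å at the reactant end of the path and an N5-N1 distance of 1.84 Å at the transition state. The forecast of 1.90 Å for N5-N1 is 0.06 Å longer than the calculated value and counts as a hit.

Now the new bond. Its two values in the calculation are a C3-N1 distance of 1.37 Å at the product end of the path and a C3-N1 distance of 1.55 Å at the transition state. The forecast of 1.90 Å for C3-N1 is 0.35 Å longer than the calculated value.

That leaves the carbon-carbon bond, with a C7-C3 distance of 1.53 Å at the reactant end of the path and a C7-C3 distance of 1.69 Å at the transition state.

Distances are one measure, and the remaining question needs another. By bond order is meant the Wiberg bond order in the IAO basis, by charge the IAO charge, at B3LYP-D3(BJ)/def2-SVP. What do the bonds look like at the saddle point? The structure there carries C3-N1 with a bond order of 0.83 at the transition state, C7-C3 with a bond order of 0.71 and N5-N1 with a bond order of 0.61. The bond order of N5-N1 at the transition state, 0.61, is smaller than that of C7-C3, 0.71. Beside them stands C7-N5 with a bond order of 1.13 at the transition state.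

What do the two atoms of the new bond carry? At one end stand -0.45 e on N1 at the reactant end of the path and -0.32 e on N1 at the transition state. At the other end stand 0.17 e on C3 at the reactant end of the path and 0.26 e on C3 at the transition state.

A bond order alone does not say how much of the journey is done, so each has to be measured against its own start and finish. C3-N1 has covered 68% of the way to its product bond order. N5-N1 has covered 41% of the way to its product bond order. C7-C3 has covered 25% of the way to its product bond order. Along the path C7-C3 lags behind C3-N1. The three bonds thus advance less evenly than the forecaster expected, though still in a single stage. The three forming and breaking bonds have made 45% of their change in bond order on average at the transition state. The blind forecast that the transition state would be central holds: the saddle point is central.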